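`COC(=O)Oc1cc[c:8]([O:7]/[C:2](C)=[N:9]/C)cc1`

Start with what sits around the reacting atoms in this aryl imidate: a methyl group on C2, a methyl group on N9, and a benzene ring on O7. The reaction as drawn is `COC(=O)Oc1cc[c:8]([O:7]/[C:2](C)=[N:9]/C)cc1>>COC(=O)Oc1cc[c:8]([N:9](C)[C:2](C)=[O:7])cc1`. The step drawn here, read from left to right, is a Chapman rearrangement.

Take the starting material from its centre outwards. C2 carries three partners: its methyl group, a double bond to N9 and a single bond to O7. N9 carries just its methyl group and that double bond to C2. O7 is the bridge between C2 and the ring, and it joins the ring at C8. The two ring carbons beside C8 each carry a hydrogen, so there is no substituent right next to the reacting ring carbon. The one other substituent on the six-membered ring stands straight across from C8, in the para position: a methyl carbonate group, attached through one of its oxygens. None of its bonds is among those that change, and it appears in the product as it was drawn in the starting material.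

One molecule goes in and one comes out, with no other reagent drawn, so the two structures are isomers. Four bonds change. C8-N9 forms. C8-O7 breaks. O7-C2 rises to a double bond. C2-N9 drops to a single bond. What is new in the product is a tertiary amide: N9 now bears the ring, its methyl group and C2, while O7 is a carbonyl oxygen on C2.

The geometries come from B3LYP-D3(BJ)/def2-SVP; the barriers, electronic energies in the gas phase, count from the reactant at its lowest located minimum. 41.0 kcal/mol at B3LYP/def2-SVP, 40.8 kcal/mol at B3LYP-D3(BJ)/def2-SVP: this step's barrier moves by -0.2 kcal/mol between the two. The class's own record, 117 steps computed alike: a median move of -0.3 kcal/mol, eight of ten from -1.6 kcal/mol to +0.2 kcal/mol: this step lies inside that span. The class's median move, -0.3 kcal/mol, is small: what counts on a next step of this class computed alike is the allowance: the barrier at B3LYP/def2-SVP with the median added came within 1.3 kcal/mol of the barrier at B3LYP-D3(BJ)/def2-SVP in eight of ten or more of these steps. For this step too the sum came within the allowance: 40.7 kcal/mol, 0.1 kcal/mol from its barrier at B3LYP-D3(BJ)/def2-SVP; without the median added the miss is 0.2 kcal/mol; this step is itself among the 117 steps counted.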